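`C/[N+:4]([CH2-:7])=[CH:3]/[C:8](C)=[O:2].C[C:9]#[CH:10]`

Two bonds have to be made: C3-C10 forms and C7-C9 forms. Nothing is marked as breaking. I start from that and go to the structures.

The first partner is `C/[N+:4]([CH2-:7])=[CH:3]/[C:8](C)=[O:2]`. I read it atom by atom. N4 carries the positive formal charge. C7 is the methylene end with the negative formal charge. C3 is the other carbon on N4, and it bears the acetyl group through C8, with O2 on C8. So the three atoms that matter are C7, N4 and C3, with carbon at each end.

The second partner is `C[C:9]#[CH:10]`. C9 bears the methyl group. C10 is the end with a hydrogen. The bond C10-C9 is drawn triple.

The product is `C[N:4]1[CH2:7][C:9](C)=[CH:10][C@H:3]1[C:8](C)=[O:2]`. I trace the ring: N4, C7, C9, C10, C3, and back to N4. Five atoms, so a five-membered ring. C10-C9 drops to a double bond inside it, and N4-C3 drops to a single bond. The methyl-bearing C9 ends up next to C7, and C10 ends up next to the carbon that carries the acetyl group. The formal charges on N4 and C7 are gone in the drawing.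

Now my questions. How high is the climb? Where on the path does the transition state lie? How far has each of the two new bonds come at a given point? Does the path run in one go, or is there a stop in between?

I need conventions. For the energies, barriers are counted from the complex of the two partners; unless something else is named they are given in electronic energy, in the gas phase, at B3LYP-D3(BJ)/def2-SVP. For the bonds, the bond orders are of Wiberg's kind, in the IAO basis and the charges are IAO charges.

I begin at the reactant end and look at the two carbon-carbon gaps. In the calculation, at 1% of the stretch of the path in which the bonds change the electronic energy at B3LYP-D3(BJ)/def2-SVP in the gas phase is 6.4 kcal/mol above the complex of the two partners, with C3-C10 at 2.78 Å (bond order 0.05), C7-C9 at 2.74 Å (0.06).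

Next I want the top. The transition state comes at 31% of the stretch of the path in which the bonds change. As a verdict on its position, judged by how far the bond changes have come, the transition state is early. The height at that top comes out as a 12.1 kcal/mol barrier in electronic energy above the complex of the two partners at B3LYP-D3(BJ)/def2-SVP in the gas phase. The same geometry gives a 13.5 kcal/mol barrier in electronic energy above the complex of the two partners at ωB97M-V/def2-TZVP//B3LYP-D3(BJ)/def2-SVP in the gas phase.

Now past the top. I keep my eye on the same two gaps, and on the energy. The computed path shows that at 51% of the stretch of the path in which the bonds change the electronic energy at B3LYP-D3(BJ)/def2-SVP in the gas phase is 4.0 kcal/mol above the complex of the two partners, with C3-C10 at 2.28 Å (bond order 0.46), C7-C9 at 1.97 Å (0.64).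

That raises the question of the midpoints of the two new bonds. For the bond at the methylene end, C7-C9 reaches half of its change at 44% of the stretch of the path in which the bonds change. For the bond at the acetyl-bearing carbon, C3-C10 reaches half of its change at 55% of that stretch.

One question is left: is there a stop on the way? On that, the path runs in one stage.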